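In `N#C[c:9]1[cH:3][cH:1]o[cH:6]1.N/C(=[O+]\[B-](F)(F)F)[CH:4]=[CH2:5]>>N#C[C:9]1=[CH:3][C@H:1]2O[C@@H:6]1[CH2:5][C@H:4]2/C(N)=[O+]/[B-](F)(F)F`, the cyano group stands on C9, and C9 is bonded to C6, one of the two ring carbons attached to the ring oxygen. The other such carbon, C1, is bonded to C3, and C1, C3 and C6 each carry one hydrogen. The four carbons of the five-membered ring thus form a chain, C1, C3, C9, C6, whose two ends are joined through the oxygen. In the other partner, the alkene has C5 as its methylene end, and C4 carries the amide carbon. The amide oxygen is bonded to a boron with three fluorines; the oxygen bears a formal positive charge and the boron a formal negative one, so this partner is neutral overall.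

The product as drawn shows what must happen. Two bonds form, C1-C4 and C6-C5, so the two ends of the chain take up the two alkene carbons. The amide-bearing C4 is joined to C1, which is separated from C9 by C3, and the methylene end C5 is joined to C6, the neighbour of the cyano-bearing C9. The remaining double bond of the product lies between C3 and C9, so the cyano group ends up on an alkene carbon. The product holds a six-membered carbon ring, made up of C1, C3, C9, C6, C5 and C4, with the oxygen bridging C1 and C6. C1, C4 and C6 are stereocentres as drawn. The cyano group and the amide with its boron are attached as before, and the bonds within them stay as drawn. At the saddle point the reacting atoms form a ring of six atoms, and the arrangement is endo and boron anti, with the amide carbonyl group s-cis to the reacting C4-C5 double bond.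

Each number in a solvent rests on single points at the gas-phase geometries, in electronic energy at B3LYP-D3(BJ)/def2-SVP, and is set against the gas phase; the barrier is counted from the complex of the two partners; up to 0.5 kcal/mol counts as about the same. The calculation assigns this step a barrier of 17.8 kcal/mol in the gas phase. With the conductor-like model, acetonitrile lowers the barrier by 1.7 kcal/mol; toluene lowers it by 0.8 kcal/mol. With SMD, acetonitrile lowers the barrier by 2.4 kcal/mol; toluene lowers it by 1.0 kcal/mol. Between the conductor-like model and SMD the barrier differs most for acetonitrile: by 0.7 kcal/mol, SMD's being the lower. By charge is meant the IAO charge. The labelled atoms are the ring carbons C1, C3, C6 and C9 and the alkene carbons C4 and C5; C1-C4 and C6-C5 form, C3-C9 rises to a double bond, and C1-C3, C9-C6 and C4-C5 each drop to a single bond. Signs aside, the labelled atoms bear about as much charge at the transition state as at the reactant end of the path. Of every 100 steps computed alike whose labelled atoms bear about as much charge, signs aside, at the transition state, acetonitrile in the conductor-like model lowers the barrier in 55, leaves it about the same in 33 and raises it in 12: this step is one of the 55 with the lower barrier; in SMD acetonitrile lowers this step's barrier.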